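The reaction `[CH:6]#[N+:9][CH2-:7].C/[CH:2]=[CH:5]/C(F)(F)F>>C[C@H:2]1[CH2:7][N:9]=[CH:6][C@@H:5]1C(F)(F)F` calls for two new bonds, C6-C5 and C7-C2. The step drawn here, read from left to right, is a 1,3-dipolar cycloaddition of a nitrile ylide to an alkene. In the ylide `[CH:6]#[N+:9][CH2-:7]`, C6 carries one hydrogen and is joined by a triple bond to N9, which bears a formal positive charge. N9 is also bonded to C7, a methylene end with a formal negative charge. The alkene `C/[CH:2]=[CH:5]/C(F)(F)F` is drawn as the trans isomer: C2 bears a methyl group and one hydrogen, and C5 bears a trifluoromethyl group and one hydrogen. The product is `C[C@H:2]1[CH2:7][N:9]=[CH:6][C@@H:5]1C(F)(F)F`. Its ring has five members, one of them nitrogen, and the molecule carries no formal charge. The new bond C6-C5 links the ylide's hydrogen-bearing end to the trifluoromethyl-bearing alkene carbon, and the new bond C7-C2 links the methylene end to the methyl-bearing alkene carbon. C5-C2 drops to a single bond. Between N9 and C6 the drawing has a double bond in place of the triple bond of the ylide. No pair of atoms bonded on the left is unbonded on the right. C2 and C5 are drawn as stereocentres in the product, each with a defined configuration. Only the level of the energy changes: the geometries are those of B3LYP-D3(BJ)/def2-SVP; a reaction energy is the difference between the separate, relaxed molecules of the two sides; the comparison is of electronic energies in the gas phase. For this step the calculation gives a reaction energy of -64.7 kcal/mol at B3LYP/def2-SVP and of -71.2 kcal/mol at B3LYP-D3(BJ)/def2-SVP; the shift is -6.5 kcal/mol. Among the 262 steps counted for this class, the shift has a median of -7.4 kcal/mol, eight of ten from -9.0 kcal/mol to -6.1 kcal/mol; this step is among those counted and lies inside that span. For a further step of this class, take 7.4 kcal/mol off its reaction energy at B3LYP/def2-SVP to estimate the one at B3LYP-D3(BJ)/def2-SVP; the margin is 1.6 kcal/mol (how far the span above reaches from its median); such a margin covers the move from one level to the other and says nothing of the error left at the second. Worked on this step, -64.7 kcal/mol less 7.4 kcal/mol makes -72.1 kcal/mol; the calculation at B3LYP-D3(BJ)/def2-SVP has -71.2 kcal/mol, 0.9 kcal/mol away, inside the margin.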